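Note to self: one saddle point, several levels.

Read the drawing first: `Clc1ccc(C[C:5]#[CH:4])cc1.C[B:3](Cl)[Cl:6]>>C[B:3](Cl)/[C:5](Cc1ccc(Cl)cc1)=[CH:4]\[Cl:6]`. On the alkyne, C4 is the terminal carbon and carries a hydrogen, and C5 carries a methylene group that links it to a para-chlorophenyl ring. B3 holds a methyl group and two chlorines, and one of those chlorines is Cl6. In the product B3 is bonded to C5 and Cl6 is bonded to C4. So C5-B3 forms, C4-Cl6 forms and B3-Cl6 breaks, while C5-C4 is drawn triple on the left and double on the right. The step drawn here, read from left to right, is a haloboration of an alkyne, boron and the halogen adding to one side over four centres.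

The saddle point and the minima on both sides were optimised at B3LYP-D3(BJ)/def2-SVP in the gas phase. Every other level is a single point on those structures. How high is the barrier at each level? How far apart are the values for this one saddle point? And what does the reaction energy come to?

Convention first: unless something else is named, an energy here is an electronic energy at B3LYP-D3(BJ)/def2-SVP in the gas phase and a barrier is counted from the separated molecules. The optimised saddle point carries a barrier of 14.7 kcal/mol at B3LYP-D3(BJ)/def2-SVP in the gas phase, in electronic energy, above the separated molecules. Changing the basis set alone, on those same geometries, brings a barrier of 13.8 kcal/mol at B3LYP-D3(BJ)/6-31G(d)//B3LYP-D3(BJ)/def2-SVP in the gas phase, in electronic energy, above the separated molecules. Another functional on the original basis set brings a barrier of 12.0 kcal/mol at PBE0-D3(BJ)/def2-SVP//B3LYP-D3(BJ)/def2-SVP in the gas phase, in electronic energy, above the separated molecules. The two remaining levels differ from the optimisation level in functional and basis set at once. The first of them has a barrier of 19.0 kcal/mol at M06-2X/6-311+G(d,p)//B3LYP-D3(BJ)/def2-SVP in the gas phase, in electronic energy, above the separated molecules. The second has a barrier of 18.7 kcal/mol at ωB97M-V/def2-TZVP//B3LYP-D3(BJ)/def2-SVP in the gas phase, in electronic energy, above the separated molecules.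

Now the two ends of the path, in the order used for the barriers. The optimisation level has a -18.7 kcal/mol reaction energy at B3LYP-D3(BJ)/def2-SVP in the gas phase, in electronic energy, between the separate, relaxed molecules of the two sides. The changed basis set has a -20.9 kcal/mol reaction energy at B3LYP-D3(BJ)/6-31G(d)//B3LYP-D3(BJ)/def2-SVP in the gas phase, in electronic energy, between the separate, relaxed molecules of the two sides. The second functional brings a -21.5 kcal/mol reaction energy at PBE0-D3(BJ)/def2-SVP//B3LYP-D3(BJ)/def2-SVP in the gas phase, in electronic energy, between the separate, relaxed molecules of the two sides. The last two levels have a -14.3 kcal/mol reaction energy at M06-2X/6-311+G(d,p)//B3LYP-D3(BJ)/def2-SVP in the gas phase, in electronic energy, between the separate, relaxed molecules of the two sides and a -14.9 kcal/mol reaction energy at ωB97M-V/def2-TZVP//B3LYP-D3(BJ)/def2-SVP in the gas phase, in electronic energy, between the separate, relaxed molecules of the two sides.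

Back to the barrier, for the shift at each level, in that order again. For the changed basis set, set against B3LYP-D3(BJ)/def2-SVP, B3LYP-D3(BJ)/6-31G(d)//B3LYP-D3(BJ)/def2-SVP moves the barrier, counted from the separated molecules, by 0.9 kcal/mol: the two values count as about the same; both barriers are in electronic energy in the gas phase. For the second functional, set against B3LYP-D3(BJ)/def2-SVP, PBE0-D3(BJ)/def2-SVP//B3LYP-D3(BJ)/def2-SVP lowers the barrier, counted from the separated molecules, by 2.7 kcal/mol; both barriers are in electronic energy in the gas phase. Of the two levels that differ in both, the first comes here: set against B3LYP-D3(BJ)/def2-SVP, M06-2X/6-311+G(d,p)//B3LYP-D3(BJ)/def2-SVP raises the barrier, counted from the separated molecules, by 4.3 kcal/mol; both barriers are in electronic energy in the gas phase. And for the final level, set against B3LYP-D3(BJ)/def2-SVP, ωB97M-V/def2-TZVP//B3LYP-D3(BJ)/def2-SVP raises the barrier, counted from the separated molecules, by 4.0 kcal/mol; both barriers are in electronic energy in the gas phase.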